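Question: for the shift of a hydrogen from the methyl carbon to the ring nitrogen in `[CH3:8][c:7]1[cH:2]o[cH:1][n:5]1`, how high is the barrier, and what does each level of theory give for it on one and the same set of optimised structures?

Answer. The bond C8-H8 breaks and the bond N5-H8 forms. These are the two changes that the step needs as far as hydrogen is concerned. With labels the reactant is `o1[cH:1][n:5][c:7]([CH3:8])[cH:2]1`: a five-membered ring in which C7 bears the methyl group and has N5 and C2 as its ring neighbours, while C1 stands between N5 and the ring oxygen. H8 therefore travels from C8 across C7 to N5. The product is `[O+]1=[CH:1][NH:5][C:7](=[CH2:8])[CH-:2]1`. In it, C8 is a methylene end, and C8-C7 rises to a double bond. N5 now carries the former H8, C2 is drawn with a negative formal charge, and the ring oxygen is drawn with a positive one. The whole step reads `o1[cH:1][n:5][c:7]([CH3:8])[cH:2]1>>[O+]1=[CH:1][NH:5][C:7](=[CH2:8])[CH-:2]1`.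

The saddle point and the minima on both sides of it were optimised at B3LYP-D3(BJ)/def2-SVP in the gas phase. Every other level enters as a single point on those structures. What is open can be put as questions. How high is the climb to the saddle point at the geometry's own level? Where does the charged product lie against the neutral reactant? What do the other levels give for the same quantities?

A convention comes before the energies: unless something else is named, an energy here is an electronic energy at B3LYP-D3(BJ)/def2-SVP in the gas phase, and a barrier is counted from the minimum at the reactant end of the path. At the geometry's own level the step has a barrier in electronic energy above the minimum at the reactant end of the path at B3LYP-D3(BJ)/def2-SVP in the gas phase that comes to 85.9 kcal/mol. For the product end of the path the computed value is a reaction energy in electronic energy between the minima at the two ends of the path at B3LYP-D3(BJ)/def2-SVP in the gas phase that comes to 54.7 kcal/mol.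

Next comes the same level with the dispersion term left out. Here the result is a barrier in electronic energy above the minimum at the reactant end of the path at B3LYP/def2-SVP//B3LYP-D3(BJ)/def2-SVP in the gas phase that comes to 86.3 kcal/mol. As for the term itself, at B3LYP-D3(BJ)/def2-SVP, in electronic energy, the D3(BJ) dispersion term moves the barrier, counted from the minimum at the reactant end of the path, by 0.4 kcal/mol, which counts as about the same. The product end of the path then has a reaction energy in electronic energy between the minima at the two ends of the path at B3LYP/def2-SVP//B3LYP-D3(BJ)/def2-SVP in the gas phase that comes to 55.0 kcal/mol.

The two remaining levels both use the triple-zeta basis set. One of them yields a barrier in electronic energy above the minimum at the reactant end of the path at M06-2X/def2-TZVP//B3LYP-D3(BJ)/def2-SVP in the gas phase that comes to 88.6 kcal/mol. As for the shift, set against B3LYP-D3(BJ)/def2-SVP, M06-2X/def2-TZVP//B3LYP-D3(BJ)/def2-SVP raises the barrier, counted from the minimum at the reactant end of the path, by 2.8 kcal/mol, both in electronic energy in the gas phase. Its value for the product end is a reaction energy in electronic energy between the minima at the two ends of the path at M06-2X/def2-TZVP//B3LYP-D3(BJ)/def2-SVP in the gas phase that comes to 59.0 kcal/mol.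

The other one leads to a barrier in electronic energy above the minimum at the reactant end of the path at ωB97M-V/def2-TZVP//B3LYP-D3(BJ)/def2-SVP in the gas phase that comes to 88.0 kcal/mol. Its shift is stated likewise: set against B3LYP-D3(BJ)/def2-SVP, ωB97M-V/def2-TZVP//B3LYP-D3(BJ)/def2-SVP raises the barrier, counted from the minimum at the reactant end of the path, by 2.2 kcal/mol, both in electronic energy in the gas phase. For the two ends of the path this level has a reaction energy in electronic energy between the minima at the two ends of the path at ωB97M-V/def2-TZVP//B3LYP-D3(BJ)/def2-SVP in the gas phase that comes to 60.0 kcal/mol.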